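The question is how high the barrier of the step `N#Cc1ccc([C@H:1]([CH:4]=[CH2:8])[O:7][C:6](C(Cl)(Cl)Cl)=[NH:9])cc1>>N#Cc1ccc(/[CH:1]=[CH:4]\[CH2:8][NH:9][C:6](C(Cl)(Cl)Cl)=[O:7])cc1` stands and what its transition state looks like.

The forecaster reasoned that turning the imidate into an amide should be strongly downhill, because a carbon-oxygen double bond would replace a carbon-nitrogen double bond. It reasoned that the transition state should then not be pushed far toward the product.

The step drawn here, read from left to right, is a [3,3]-sigmatropic rearrangement of an allylic imidate to an amide (the Overman type).

The drawn structures give the frame of the answer. In the reactant, O7 links C1 to C6, N9 is doubly bonded to C6, and C4 and C8 are the two alkene carbons. C1 also bears the aryl ring with its cyano group, and C6 bears the trichloromethyl group. On the way to the product, N9-C8 forms and O7-C1 breaks. C6-O7 rises to a double bond, C1-C4 rises to a double bond, N9-C6 drops to a single bond and C4-C8 drops to a single bond.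

The forecaster reasoned that the aryl ring should stabilise the partial positive character that would develop at C1 as the carbon-oxygen bond loosened. It expected the cyano group to damp that stabilisation somewhat. The forecaster thought the trichloromethyl group would make the oxygen a better leaving partner and would lower the barrier. From these points the forecaster inferred a figure for the barrier.

The forecaster argued that bond breaking at a benzylic carbon should be easier than bond forming at a terminal alkene carbon. It concluded that the transition state should be loose and somewhat dissociative, with O7-C1 shorter than N9-C8 and with both well beyond normal bonding. The forecaster judged that an exothermic step with both bonds partly made and partly broken should have a central transition state.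

The energies come next. For these, unless something else is named, an energy here is an electronic energy at ωB97M-V/def2-TZVP on geometries from B3LYP-D3(BJ)/def2-SVP in the gas phase, and a barrier is counted from the minimum at the reactant end of the path. The calculation gives the step a 35.2 kcal/mol barrier in electronic energy above the minimum at the reactant end of the path at ωB97M-V/def2-TZVP//B3LYP-D3(BJ)/def2-SVP in the gas phase. The blind forecast of 26.0 kcal/mol for the barrier in electronic energy above the minimum at the reactant end of the path at ωB97M-V/def2-TZVP//B3LYP-D3(BJ)/def2-SVP in the gas phase was 9.2 kcal/mol too low. Across the whole step the computed profile has a -18.5 kcal/mol reaction energy in electronic energy between the minima at the two ends of the path at ωB97M-V/def2-TZVP//B3LYP-D3(BJ)/def2-SVP in the gas phase.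

The geometry of the saddle point comes next. In the optimised structure, the reacting atoms O7, C6, N9, C8, C4 and C1 form a ring of six atoms in a chair. The breaking bond O7-C1 starts from an O7-C1 distance of 1.44 Å at the reactant end of the path and reaches an O7-C1 distance of 2.00 Å at the transition state. The forecast of 2.05 Å for O7-C1 was 0.05 Å too long, which counts as a hit. The new bond N9-C8 comes to rest at an N9-C8 distance of 1.45 Å at the product end of the path, and the saddle point holds it at an N9-C8 distance of 2.31 Å at the transition state. The forecast of 2.25 Å for N9-C8 was 0.06 Å too short, which counts as a hit.

What do the bond orders say about the same structure? Charges are IAO charges and bond orders are Wiberg bond orders in the IAO basis, at B3LYP-D3(BJ)/def2-SVP. The forming and breaking bonds carry a bond order of 0.23 for N9-C8 at the transition state and a bond order of 0.35 for O7-C1. Around C6 the structure has a bond order of 1.37 for C6-O7 and a bond order of 1.60 for N9-C6. Around C4 it has a bond order of 1.32 for C1-C4 and a bond order of 1.60 for C4-C8.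

The atoms of the ring can be read the same way, each at both points of the path. O7 goes from a charge of -0.33 e on O7 at the reactant end of the path to a charge of -0.45 e on O7 at the transition state. C8 goes from a charge of -0.28 e on C8 at the reactant end of the path to a charge of -0.16 e on C8 at the transition state, and N9 goes from a charge of -0.48 e on N9 at the reactant end of the path to a charge of -0.45 e on N9 at the transition state.

How far have the two drawn bonds come? N9-C8 stands at 23% of its change in bond order, and O7-C1 stands at 60% of its change in bond order. O7-C1 is further along than N9-C8 at the transition state. The two forming and breaking bonds have made 42% of their change in bond order on average at the transition state. Along the path the bonds change in one stage. On the place of the saddle point along the path, the blind forecast that the transition state would be central holds: the saddle point is central.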